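What could the forecaster see? The structures, the bonds that change, and the question asked. It saw no number of the calculation. I take the same view to begin with.

The reactant is `C[C:1](NCC[CH3:4])=[O:5]`. The product is `C[C@:1]1([OH:5])NCC[CH2:4]1`. C4 is the end carbon of the propyl chain on nitrogen. C1 is the carbonyl carbon, and it also bears a methyl group. O5 is the carbonyl oxygen. H4 sits on C4.

Now the bonds. C4-C1 forms, and that closes a ring of five atoms. O5-H4 forms. C4-H4 breaks. C1-O5 drops to a single bond. The reacting atoms C1, O5, H4 and C4 make a ring of four atoms at the transition state. That is all the drawing tells me.

Next, the forecaster's reasoning. The forecaster reasoned that the bond from C4 to H4 had no neighbour to weaken it. It reasoned that the nitrogen lone pair would make the carbonyl carbon a poor partner for the new carbon-carbon bond. The forecaster judged that a hydrogen transfer through four centres, with nothing to help it, should need a very high barrier. The forecaster thought that the product would lie above the reactant, so it expected a late transition state. The hydrogen was expected to stand closer to oxygen than to carbon. The breaking bond to carbon should then be stretched, and the forming bond to oxygen should already be short.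

Now the calculation. I begin with geometry. In the reactant I find a C4-H4 distance of 1.09 Å in the reactant as the data set optimised it. The calculation gives 2.52 Å for C4-C1 and 1.05 Å for O5-H4 and 1.75 Å for C4-H4 at the transition state. The product has a C4-C1 distance of 1.54 Å in the product as the data set optimised it and an O5-H4 distance of 0.96 Å.

How far has each bond come? One convention is needed here: charges are IAO charges and bond orders are Wiberg bond orders in the IAO basis, at B3LYP-D3(BJ)/def2-SVP on the data set's geometries. On the share of each bond: C4-C1 stands at 24% of its change in bond order at the transition state, and O5-H4 stands at 67% of its change in bond order. For the bond that breaks, C4-H4 stands at 79% of its change in bond order. On the ring closure against the hydrogen's bond to oxygen: at the transition state, O5-H4 is further along than C4-C1. As an average, the three forming and breaking bonds have made 57% of their change in bond order on average at the transition state.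

What of the charges? For C4 the calculation gives -0.39 e on C4 in the reactant as the data set optimised it and -0.64 e on C4 at the transition state. For the hydrogen it gives 0.12 e on H4 in the reactant as the data set optimised it and 0.34 e on H4 at the transition state.

Now I need energies. The convention: energies are given in electronic energy at ωB97X-D3/def2-TZVP in the gas phase, unless something else is named, and a barrier is counted from the reactant as the data set optimised it. The energies at ωB97X-D3/def2-TZVP are those of the data set of Grambow, Pattanaik and Green; the set checked that the motion of the imaginary mode fits the bonds that change and reports no path followed down from the saddle point; bond orders, charges and any energy named at B3LYP-D3(BJ)/def2-SVP are ours, on the data set's geometries. The calculation gives a barrier of 86.3 kcal/mol in electronic energy at ωB97X-D3/def2-TZVP in the gas phase (above the reactant as the data set optimised it). For the two sides it gives a reaction energy of 17.3 kcal/mol in electronic energy at ωB97X-D3/def2-TZVP in the gas phase (between the two sides as the data set optimised them). For the back reaction it gives a reverse barrier of 69.1 kcal/mol in electronic energy at ωB97X-D3/def2-TZVP in the gas phase (above the product as the data set optimised it).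

Now the verdicts, guess by guess. On the height: the blind forecast of 75.0 kcal/mol for the barrier in electronic energy at ωB97X-D3/def2-TZVP in the gas phase (above the reactant as the data set optimised it) came out 11.3 kcal/mol too low. On the look of the saddle point: the blind forecast that the transition state would be late does not hold: the saddle point is central. On the forming bond to hydrogen: the blind forecast of 1.25 Å for O5-H4 at the transition state came out 0.20 Å too long. On the breaking bond to hydrogen: the forecast of 1.45 Å for C4-H4 came out 0.30 Å too short.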